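The forecaster could see the structures, the list of bonds that change, the level and the medium, and it saw none of the calculation's numbers. The drawing of the step is `C[N:3]1[C:7](=O)NC(N)[CH:1]=[CH:5]1>>C/[N:3]=[CH:5]/[CH:1]1C(N)N[C:7]1=O`. In the reactant, N3 carries the methyl group and is bonded to C7 and C5 inside a six-membered ring. C7 bears the carbonyl oxygen, C1 is joined to C5 by a double bond, and the amino group stands on the saturated ring carbon next to C1. Reading across the arrow, C7-C1 forms, N3-C7 breaks, N3-C5 rises to a double bond and C5-C1 drops to a single bond. The six-membered ring gives way to a four-membered ring made of C1, C7, the remaining ring nitrogen and the carbon with the amino group. N3 now stands outside that ring as an imine nitrogen with its methyl group. Nothing in the drawing gives a barrier, a distance at the saddle point or the position of that point along the path.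

The forecaster judged the step to be difficult and uphill. It reasoned that N3-C7 was a conjugated amide linkage, and that N3 also served as the donor of an enamine. It expected the product to give up this delocalization and to keep only the imine in exchange for a four-membered ring. The forecaster also reasoned that a concerted shift of carbon across this frame would have no favourable orbital pathway. It pictured C7 bridged between N3 and C1 by two long bonds. Because the product should lie well above the reactant, the forecaster expected a late transition state. It guessed a figure for the barrier and a length for each of the two bonds, with N3-C7 expected to be the shorter of the pair.

Turning to the calculation, barriers are counted from the minimum at the reactant end of the path; unless something else is named they are given in electronic energy, in the gas phase, at ωB97M-V/def2-TZVP//B3LYP-D3(BJ)/def2-SVP. The path has a single stage. For this rearrangement, with the saddle point and the minima on both sides kept as optimised at B3LYP-D3(BJ)/def2-SVP, the barrier in electronic energy above the minimum at the reactant end of the path in the gas phase comes to 77.6 kcal/mol at B3LYP-D3(BJ)/def2-SVP, 80.0 kcal/mol at M06-2X/def2-TZVP and 77.1 kcal/mol at ωB97M-V/def2-TZVP. On the height of the climb, the blind forecast of 55.0 kcal/mol for the barrier in electronic energy above the minimum at the reactant end of the path at ωB97M-V/def2-TZVP//B3LYP-D3(BJ)/def2-SVP in the gas phase lies 22.1 kcal/mol under the calculated value. The two ends of the path, `CN1C=CC(N)NC1=O` and `C/N=C/C1C(=O)NC1N`, are separated by a 25.7 kcal/mol reaction energy in electronic energy between the minima at the two ends of the path at ωB97M-V/def2-TZVP//B3LYP-D3(BJ)/def2-SVP in the gas phase.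

The geometry of the saddle point comes next. The optimised structure has a C7-C1 distance of 2.07 Å at the transition state. The forecast of 2.00 Å for C7-C1 is 0.07 Å shorter than the calculated value and counts as a hit. The new bond settles at a C7-C1 distance of 1.56 Å at the product end of the path. The calculation also gives an N3-C7 distance of 1.40 Å at the reactant end of the path and an N3-C7 distance of 1.87 Å at the transition state. As for this second distance, the forecast of 1.95 Å for N3-C7 is 0.08 Å longer than the calculated value and counts as a hit.

Distances alone leave open how far the electrons have moved, and for that question bond orders are Wiberg bond orders in the IAO basis and charges are IAO charges, at B3LYP-D3(BJ)/def2-SVP. The two bonds to C7 carry a bond order of 0.43 for C7-C1 at the transition state and a bond order of 0.45 for N3-C7. The frame between N3 and C1 has a bond order of 1.70 for N3-C5 and a bond order of 1.19 for C5-C1. The atom under attack, C1, goes from a charge of -0.22 e on C1 at the reactant end of the path to a charge of -0.34 e on C1 at the transition state. Measured against the two ends of the path, C7-C1 stands at 48% of its change in bond order, and N3-C7 stands at 59% of its change in bond order. The two forming and breaking bonds have made 53% of their change in bond order on average. Regarding the position of the saddle point along the path, the blind forecast that the transition state would be late does not hold: the saddle point is central.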